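In `C/[C:1](O)=[C:8](/O)[CH:7](O)[CH:5]=O>>C[C:1](O)([CH:5]=O)/[C:8](O)=[CH:7]/O`, C1-C5 forms. C7-C5 breaks. The steps of its class are taken from two public data sets and computed anew: those in which the same pattern of bonds between the same elements forms, breaks and changes in order. The reactant is an open chain of five carbon atoms with no ring and no formal charge. A methyl group starts the chain and stands on C1, which also bears a hydroxyl group and is joined by a double bond to C8. C8 bears a second hydroxyl group, so the carbon-carbon double bond carries one hydroxyl group at each end and the reactant is an enediol. C8 is joined by a single bond to C7, a carbon with one hydrogen and a third hydroxyl group, and no configuration is drawn at that centre. C7 in turn holds C5, the carbon of an aldehyde group, which bears one hydrogen and a doubly bonded oxygen. The four reacting atoms are all carbon and lie in an unbroken row: C1, C8, C7, C5. C5 changes its partner from C7 to C1 and keeps its hydrogen and its oxygen. C7-C8 rises to a double bond and C8-C1 drops to a single bond. At the saddle point the reacting atoms form a ring of four atoms. The product has the aldehyde group on C1, now a saturated carbon whose four substituents are the methyl group, a hydroxyl group, the aldehyde group and C8, and a new double bond between C7 and C8, with a hydroxyl group on each of these two atoms. No hydrogen changes its atom and no carbon-oxygen bond breaks or forms in the step as drawn. Gas phase, electronic energies, barriers from the minimum at the reactant end of the path; the geometries come from B3LYP-D3(BJ)/def2-SVP. This step's barrier reads 54.2 kcal/mol at M06-2X/def2-TZVP and 54.9 kcal/mol at ωB97M-V/def2-TZVP, a move by +0.7 kcal/mol. The 808 steps of its class computed alike show +0.4 kcal/mol in the median for that change, eight of ten between -1.1 kcal/mol and +2.2 kcal/mol: this step lies inside that span. The class's median move, +0.4 kcal/mol, is small: what counts on a next step of this class computed alike is the allowance: the barrier at M06-2X/def2-TZVP with the median added came within 1.8 kcal/mol of the barrier at ωB97M-V/def2-TZVP in eight of ten or more of these steps. This step's own sum, 54.6 kcal/mol, misses its barrier at ωB97M-V/def2-TZVP by 0.3 kcal/mol: within the allowance; with nothing added the two barriers lie 0.7 kcal/mol apart; this step is one of the 808 steps counted.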